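Notes to self on one pair of paths. Starting from `O=[C:5]=[CH:3]Cl` and `Clc1ccccc1[CH:1]=[O:9]`, what at the transition state goes with the barrier when the same two molecules can close to either of two lactones?

Read the drawing before anything else: `O=[C:5]=[CH:3]Cl.Clc1ccccc1[CH:1]=[O:9]>>O=[C:5]1[C@H:3](Cl)[C@@H:1](c2ccccc2Cl)[O:9]1`. Two bonds form, C3-C1 and C5-O9. C3-C5 drops to a single bond, and C1-O9 drops to a single bond as well. Each product has a four-membered ring. Going round it: C5, C3, C1, O9. O9 was the aldehyde oxygen and is now the ring oxygen. C5 keeps its outer oxygen as the lactone carbonyl. C3 carries the chlorine, and C1 carries the aryl group with its own chlorine.

Two stereocentres appear, at C1 and at C3. The trans lactone `O=[C:5]1[O:9][C@H:1](c2ccccc2Cl)[C@H:3]1Cl` and the cis lactone `O=[C:5]1[O:9][C@H:1](c2ccccc2Cl)[C@@H:3]1Cl` have the same connections and part only in the configuration at C3. The fork is therefore one of stereochemistry, with the same bonds on each branch.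

Open questions for this pair: how far has each new bond come at each saddle point, how high is each barrier from the shared start, and what differs between the two transition states?

One convention for the bond progress: the bond orders are of Wiberg's kind, in the IAO basis, at B3LYP-D3(BJ)/def2-SVP.

Take the trans lactone path. The optimised structure has 2.61 Å for C3-C1 and 1.64 Å for C5-O9 at the transition state of the trans lactone path. In bond order, C3-C1 stands at 19% of its change in bond order, and C5-O9 stands at 53% of its change in bond order. Which of the two new bonds has come further? C5-O9 is further along than C3-C1 at the transition state of the trans lactone path.

Now the cis lactone path. Its optimised structure has 2.47 Å for C3-C1 and 1.72 Å for C5-O9 at the transition state of the cis lactone path. In bond order, C3-C1 stands at 21% of its change in bond order, and C5-O9 stands at 46% of its change in bond order. The same question again: which new bond has come further? At the transition state of the cis lactone path, C5-O9 is further along than C3-C1.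

Where do these saddle points stand on the way from the starting molecules to the lactones? The transition state is early in both paths.

Time for energies, and the convention behind them: barriers are counted from the separated molecules; unless something else is named they are given in electronic energy, in the gas phase, at ωB97M-V/def2-TZVP//B3LYP-D3(BJ)/def2-SVP. Setting the two paths side by side, from the trans lactone path to the cis lactone path the barrier in electronic energy above the separated molecules at ωB97M-V/def2-TZVP//B3LYP-D3(BJ)/def2-SVP in the gas phase goes up by 1.9 kcal/mol, from 15.1 kcal/mol to 17.0 kcal/mol. For the verdict, the trans lactone path is favoured over the cis lactone path, of the paths computed. The geometry calculation supplies its own pair of barriers: the barrier in electronic energy above the separated molecules at B3LYP-D3(BJ)/def2-SVP in the gas phase on the trans lactone path, 8.5 kcal/mol, is lower than that on the cis lactone path, 11.3 kcal/mol. And the two products? The reaction energy in electronic energy between the separate, relaxed molecules of the two sides at ωB97M-V/def2-TZVP//B3LYP-D3(BJ)/def2-SVP in the gas phase on the trans lactone path, -37.1 kcal/mol, and that on the cis lactone path, -37.3 kcal/mol, are about the same.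

Next, the two transition states compared, one new bond at a time. How does the forming carbon-carbon bond compare across the pair? C3-C1 at the transition state of the cis lactone path, 2.47 Å, is shorter than that bond at the transition state of the trans lactone path, 2.61 Å, and the share of its change in bond order that C3-C1 has made at the transition state of the trans lactone path, 19%, and that at the transition state of the cis lactone path, 21%, are about the same. Then the forming carbon-oxygen bond, beginning with its progress: the share of its change in bond order that C5-O9 has made at the transition state of the cis lactone path, 46%, is smaller than that at the transition state of the trans lactone path, 53%. In distance, C5-O9 at the transition state of the trans lactone path, 1.64 Å, is shorter than that bond at the transition state of the cis lactone path, 1.72 Å.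

Do the barrier and the C5-O9 distance at the transition state go one way here?

In this pair the lower barrier in electronic energy above the separated molecules at ωB97M-V/def2-TZVP//B3LYP-D3(BJ)/def2-SVP in the gas phase goes with the shorter C5-O9 distance at the transition state.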